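`[Pd+:4](<-[P:3](C(C)(C)C)(C(C)(C)C)C(C)(C)C)(<-[OH:2][B-:5]1(OCCO1)[c:1]1ccc(cc1)F)[c:6]1nc(Nc2c(C)cc(nc2C)OC)c(=O)n(c1)[C@@H](C1CC1)C`

Start with what stays in place. On both sides of the step, palladium holds the same pyrazinone ring through C6. That ring carries a carbonyl, an amino link to a methoxy-dimethylpyridine, and a ring nitrogen bearing a cyclopropylethyl group. The dioxaborolane ring stays whole on boron, the hydroxy oxygen O2 stays on boron and gives its electrons to palladium, and the phosphine stays on palladium.

Here is the step: `[Pd+:4](<-[P:3](C(C)(C)C)(C(C)(C)C)C(C)(C)C)(<-[OH:2][B-:5]1(OCCO1)[c:1]1ccc(cc1)F)[c:6]1nc(Nc2c(C)cc(nc2C)OC)c(=O)n(c1)[C@@H](C1CC1)C>>[Pd:4]([c:6]1cn([C@H](C)C2CC2)c(=O)c(Nc2c(C)cc(nc2C)OC)n1)(<-[OH:2][B:5]1OCCO1)([c:1]1ccc(cc1)F)<-[P:3](C(C)(C)C)(C(C)(C)C)C(C)(C)C`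

Behind geometries and energies stands OrbMol v2 (a neural network potential).

Now read the drawing. On palladium you find C6, P3 and O2, with a positive charge in the first structure. On boron you find O2, C1 and the ring oxygens, with a negative charge in that same structure. In the second structure, both charges are gone.

In kind, the step is a transmetalation from a bound boronate.

Which group moves? It is the fluorophenyl ring, attached through C1. C1 leaves B5 for Pd4. Which phosphine is on the metal? The phosphine is tri-tert-butylphosphine, bound through P3.

The drawing also leaves questions open. Where does C1 sit before the step begins? C1 already touches Pd4 at the start, though the drawing shows no bond between the two. How do the groups stand around palladium on the way across? At the top of the barrier C1 stands opposite P3, and O2 opposite C6.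

Now turn to the shape at the three points.

The potential was trained to match ωB97M-V/def2-TZVPD.

How does the arriving carbon approach the metal? In the starting form Pd4-C1 is 2.38 Å, at the top of the barrier 2.14 Å, in the final form 2.03 Å. What happens to the bond being cut? C1-B5 goes from 1.64 Å in the starting form to 2.00 Å at the top of the barrier. What about the opening between the arriving carbon and the oxygen? The angle C1-Pd4-O2 moves from 67° in the starting form to 78° at the top of the barrier and to 83° in the final form. And the link between oxygen and boron? B5-O2 is 1.54 Å in the starting form, 1.45 Å at the top of the barrier and 1.38 Å in the final form. What does the phosphine do meanwhile? Pd4-P3 is 2.34 Å in the starting form, 2.39 Å at the top of the barrier and 2.48 Å in the final form. And the carbon that stays on the metal? Pd4-C6 reads 1.97 Å at the top of the barrier, against 1.96 Å in the starting form and 1.97 Å in the final form.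

Now for the energies.

Gas-phase electronic energy is meant, counted from the starting form.

From the starting form, you climb a 10.9 kcal/mol barrier.

The barrier belongs to a single initial conformer.

How do the two ends of the step compare? The end minus the start comes to -0.8 kcal/mol, and the two count as level.

This is a single step of the cycle, from a complex taken as formed.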